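In `COC(=O)[CH:9]=[N+:7]=[N-:1]` the carbon C9 bears one hydrogen and a methyl ester group, whose carbonyl carbon is bonded directly to C9, and C9 is double-bonded to N7, which carries a formal positive charge, while the end atom N1 carries a formal negative charge. In `FC(F)[C:4]#[CH:3]` the two alkyne carbons are C3, which bears one hydrogen, and C4, which bears a difluoromethyl group, and C3-C4 is a triple bond. The product side is a single molecule, `COC(=O)[C@@H:9]1[N:7]=[N:1][C:4](C(F)F)=[CH:3]1`, a five-membered ring of three carbon atoms and two nitrogen atoms that carries no formal charge. As drawn, from left to right, this step is a 1,3-dipolar cycloaddition of a diazo compound to an alkyne. Two bonds are new on the product side: C9-C3 forms between the ester-bearing carbon and the hydrogen-bearing alkyne carbon, and N1-C4 forms between the end nitrogen and the alkyne carbon that bears the difluoromethyl group. No bond between the labelled atoms is gone outright as drawn: C9-N7 drops to a single bond, and C3-C4 drops to a double bond. In the product C9 is a ring carbon with four single bonds, to N7, to C3, to the ester carbon and to its hydrogen, and it is drawn with a defined configuration. One set of geometries, optimised at B3LYP-D3(BJ)/def2-SVP, serves both levels; reaction energies are differences between the separate, relaxed molecules of the two sides; the energies are electronic, in the gas phase. For this step the calculation gives a reaction energy of -45.6 kcal/mol at M06-2X/def2-TZVP and of -50.8 kcal/mol at ωB97M-V/def2-TZVP, a shift of -5.2 kcal/mol. Within the class, over 479 counted steps, shifts run from -6.2 kcal/mol to -4.4 kcal/mol in eight cases of ten, with a median of -5.3 kcal/mol; among those counted, this step lies inside that span. For a further step of this class, take 5.3 kcal/mol off its reaction energy at M06-2X/def2-TZVP to estimate the one at ωB97M-V/def2-TZVP, with a margin of 0.9 kcal/mol, that span's farthest reach from its median; what the margin covers is the shift's spread among the counted steps, not the error of either level. Worked on this step, -45.6 kcal/mol less 5.3 kcal/mol makes -50.9 kcal/mol, where ωB97M-V/def2-TZVP gives -50.8 kcal/mol, a gap of 0.1 kcal/mol, inside the margin.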